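Start with what is drawn. The dipole is a nitrile oxide, `Fc1ccc([C:9]#[N+:6][O-:3])cc1`: the carbon C9 sits directly on a ring that carries a fluorine at the opposite position, N6 bears the formal positive charge, and the terminal O3 bears the negative one. The other molecule is an alkyne, `C[C:5]#[C:2]C=O`, with a methyl group on C5 and an aldehyde group on C2. To fix the names, partner A is `[O-:3][N+:6]#[C:9]c1ccc(F)cc1`, which bears O3, N6 and C9, and partner B is `C[C:5]#[C:2]C=O`, which bears C2 and C5. The product `C[c:5]1[c:9](-c2ccc(F)cc2)[n:6][o:3][c:2]1C=O` is an isoxazole, a ring of five atoms as drawn. To get there, C9-C5 forms and O3-C2 forms. Nothing is cut; the two triple bonds are drawn with lower order in the product.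

What would a chemist say from the drawing alone? The forecaster reasoned that the aldehyde group polarises the alkyne, so that the charged oxygen end of the dipole should be drawn to C2 and the nitrile carbon should pair with the methyl-bearing C5, but it mistook the direction of that polarisation: the aldehyde makes C5, not C2, the electrophilic end of the alkyne. It thought the carbon end of the dipole would bond more readily, and it expected the oxygen bond to develop later because oxygen is the more electronegative end. The carbon-carbon contact was expected to be the tighter of the two at the saddle point. For the barrier, the forecaster argued that bending the linear alkyne and the methyl group would add cost, that the aldehyde group would compensate, and that bringing two free molecules into one would weigh on the free energy.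

Now the geometry. The reacting atoms form a ring of five atoms, and the optimised saddle point has C9-C5 at 2.15 Å and O3-C2 at 2.35 Å at the transition state. On the carbon-carbon distance, the forecast of 2.20 Å for C9-C5 came out 0.05 Å too long, which counts as a hit. The forecast of 2.35 Å for O3-C2 came out exactly right, which counts as a hit.

How far has each bond come? A word on definitions: by bond order is meant the Wiberg bond order in the IAO basis, by charge the IAO charge, at B3LYP-D3(BJ)/def2-SVP. The analysis shows that C9-C5 has made 25% of its change in bond order at the transition state, and that O3-C2 has made 16% of its change in bond order. Along the path C9-C5 changes before O3-C2. As to which bond has gone further at the saddle point, the blind forecast that C9-C5 would be further along than O3-C2 at the transition state has the numbers leaning in its favour: they put C9-C5 ahead, though not by enough on every measure for a firm call. The path runs in one stage, and this is an early transition state.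

What does bending each molecule into shape cost? Here energies come in, and the level is ωB97X-D/def2-TZVP//B3LYP-D3(BJ)/def2-SVP in the gas phase and the energies are given in free energy (harmonic, 1 M), unless something else is named; a barrier is counted from the separated molecules. For the two partners, the electronic distortion energy of partner B at B3LYP-D3(BJ)/def2-SVP in the gas phase, 8.2 kcal/mol, is smaller than that of partner A, 18.4 kcal/mol. Against that cost stands an electronic interaction energy of -15.7 kcal/mol between the two distorted partners at the transition state at B3LYP-D3(BJ)/def2-SVP in the gas phase.

How high is the climb? The calculation arrives at a barrier in free energy (harmonic, 1 M) above the separated molecules at ωB97X-D/def2-TZVP//B3LYP-D3(BJ)/def2-SVP in the gas phase that comes to 28.4 kcal/mol. For that height, the blind forecast of 25.0 kcal/mol for the barrier in free energy (harmonic, 1 M) above the separated molecules at ωB97X-D/def2-TZVP//B3LYP-D3(BJ)/def2-SVP in the gas phase came out 3.4 kcal/mol too low. The step ends with a reaction energy in free energy (harmonic, 1 M) between the separate, relaxed molecules of the two sides at ωB97X-D/def2-TZVP//B3LYP-D3(BJ)/def2-SVP in the gas phase that comes to -62.6 kcal/mol.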